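The forecaster had before it only the drawn structures of two molecules and of their adduct, the list of bonds that change, and the level and medium of the calculation to come. No geometry of a saddle point, no energy and no bond order was available to it. The reaction is `C[C:6](O)=[O:8].N=[C:4](N)[NH2:3]>>[H]/N=[C:4](\N)[O:8][C:6](C)(O)[NH2:3]`, and partner A is `C[C:6](=[O:8])O`, which bears C6 and O8, and partner B is `N=[C:4](N)[NH2:3]`, which bears N3 and C4. As drawn, C6-N3 forms, O8-C4 forms and C4-N3 breaks. The amino nitrogen N3 moves from the guanidine carbon C4 to the carboxyl carbon C6. The carbonyl oxygen O8 takes the vacated place on C4. The reacting atoms C4, N3, C6 and O8 make up a ring of four atoms at the transition state.

From this the forecaster reasoned that a ring so small would offer poor orbital alignment for an exchange of bonds in one motion, so that the barrier should be high. It reasoned that the groups involved would do little to help. Partner B was expected to give up part of the delocalisation over its three nitrogen atoms when N3 departs. The carbon C6 was expected to pay for going from a planar carboxyl centre to a tetrahedral one. The forecaster thought that the methyl group on C6 would slightly disfavour attack at that carbon. It also reasoned that, with no proton relay in the step, the nitrogen would have to attack unassisted. The forecaster concluded that the transition state would lie toward the product side, with both forming bonds expected to be fairly short there.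

The geometry comes first. In the optimised saddle point the new bond to nitrogen appears as C6-N3 at 1.54 Å at the transition state, against C6-N3 at 1.45 Å at the product end of the path. For this distance, the blind forecast of 1.75 Å for C6-N3 at the transition state was 0.21 Å too long. The second new bond joins oxygen to the guanidine carbon, and the saddle point has O8-C4 at 1.62 Å, to be set beside O8-C4 at 1.34 Å at the product end of the path. The blind forecast of 1.85 Å for O8-C4 at the transition state was 0.23 Å too long. The bond that is given up stands as C4-N3 at 1.67 Å, compared with C4-N3 at 1.38 Å at the reactant end of the path. The stationary point carries a single imaginary frequency of 363i cm-1, and of the stretching of the three forming and breaking bonds in the imaginary mode, C4-N3 makes up 58%.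

How far each bond has come is a matter of bond orders, and here the bond orders are of Wiberg's kind, in the IAO basis and the charges are IAO charges, at B3LYP-D3(BJ)/def2-SVP. By that count C6-N3 has covered 81% of the way to its product bond order at the transition state, and O8-C4 has covered 57% of the way to its product bond order. For the breaking bond, C4-N3 has covered 45% of the way to its product bond order. The calculation adds that C6-N3 is further along than C4-N3 at the transition state, and on average the three forming and breaking bonds stand at 61% of their change in bond order at the transition state. On the position of the saddle point along the path, the blind forecast that the transition state would be late holds: the transition state is late.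

What the approach costs each molecule can be asked next, and a convention is needed for that: unless something else is named, an energy here is an electronic energy at ωB97M-V/def2-TZVP on geometries from B3LYP-D3(BJ)/def2-SVP in the gas phase, and a barrier is counted from the separated molecules. Splitting the climb into its parts, the 43.0 kcal/mol of electronic energy to distort partner A, the 48.4 kcal/mol of electronic energy to distort partner B and the electronic interaction energy of -43.4 kcal/mol between them add up to the barrier of 48.0 kcal/mol in electronic energy above the separated molecules at B3LYP-D3(BJ)/def2-SVP in the gas phase. The direction of charge flow is also available: partner B has given up 0.20 e of charge at the transition state.

There remains the height of the barrier itself at the reference level. Single points on the same geometries yield a 49.3 kcal/mol barrier in electronic energy above the separated molecules at M06-2X/def2-TZVP//B3LYP-D3(BJ)/def2-SVP in the gas phase. The reference functional returns a 48.6 kcal/mol barrier in electronic energy above the separated molecules at ωB97M-V/def2-TZVP//B3LYP-D3(BJ)/def2-SVP in the gas phase. As to that quantity, the blind forecast of 47.0 kcal/mol for the barrier in electronic energy above the separated molecules at ωB97M-V/def2-TZVP//B3LYP-D3(BJ)/def2-SVP in the gas phase was 1.6 kcal/mol too low, which counts as a hit.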